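`O[C:6](O)=[O:4].C/[CH:7]=[CH:3]\N`

Which bonds have to be made and broken among C3, C6, C7 and O4? You start from the reaction as drawn: `O[C:6](O)=[O:4].C/[CH:7]=[CH:3]\N>>C[C@H:7]1[O:4][C:6](O)(O)[C@H:3]1N`. This step is classed by the bonds that change in it: a carbon-carbon bond forms, a carbon-oxygen bond forms, a carbon-carbon double bond becomes a single bond and a carbon-oxygen double bond becomes a single bond; the other members are steps that start from two molecules, taken from a public data set and computed anew, that share this pattern. In the steps of one class the same bonds change and the same ones share an atom; the members have at most 10 non-hydrogen atoms.

Now take the two molecules in turn. One is carbonic acid: its central carbon, C6, carries two hydroxyl groups and a double bond to O4. The other is an alkene with a double bond between C3 and C7. What sits at those two carbons? C3 carries an amino group and one hydrogen, C7 a methyl group and one hydrogen, and the drawing sets the amino and methyl groups cis across the double bond. Which atoms pair up? You join C3 to C6, a new carbon-carbon bond, and C7 to O4, a new carbon-oxygen bond. Two bonds form, and none breaks outright. C3-C7 drops to a single bond, and C6-O4 drops to a single bond. What do you get? A product with one new ring, made of three carbons and one oxygen, in which C6 bears two hydroxyl groups, C3 an amino group and C7 a methyl group.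

Measured from the separated molecules, the two barriers share one level, B3LYP-D3(BJ)/def2-SVP in the gas phase, which also gave geometries and harmonic frequencies; in this class two molecules meet at the saddle point. A barrier with zero-point energy is the electronic barrier plus the change in the energy that vibrations retain at absolute zero. In electronic energy the barrier is 63.1 kcal/mol, with zero-point energy 62.8 kcal/mol: this step's correction comes to -0.3 kcal/mol. Four in five of 181 counted steps of the class show a correction from +0.1 kcal/mol to +2.0 kcal/mol, median +1.0 kcal/mol; this step's correction lies under that range. Adding 1.0 kcal/mol to the electronic barrier of each of these steps gave the one with zero-point energy to within 1.0 kcal/mol in at least four cases in five: the margin to keep. This step's own sum, 64.1 kcal/mol, misses the computed 62.8 kcal/mol by 1.3 kcal/mol: outside the margin.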